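`C[C:2]1(C)[O:5][CH:1]=[C:7]1F`

I start with what stays fixed. Both reactions begin from the same ring of four atoms. I trace it: O5 is bonded to C1 and to C2, C1 is double-bonded to C7, and C7 is bonded to C2. C2 carries two methyl groups in both. The one bond that breaks is O5-C2, and the ring opens to a chain that runs C2, C7, C1, O5. O5-C1 rises to a double bond. C7-C2 rises to a double bond. C1-C7 drops to a single bond. I write the fluoro reaction out: `C[C:2]1(C)[O:5][CH:1]=[C:7]1F>>C[C:2](C)=[C:7](F)[CH:1]=[O:5]`.

Now the one change. The other reactant is `C[C:2]1(C)[O:5][CH:1]=[C:7]1c1ccc([N+](=O)[O-])cc1`. The group on C7 is fluoro in one member and 4-nitrophenyl in the other. C7 is bonded to C2. The group therefore stands next to the breaking bond, on neither of its two atoms. Two questions are open. What does this swap do to the barrier? What do the two transition states look like?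

I need energies for the first question. What follows is electronic energy at ωB97M-V/def2-TZVP on geometries from B3LYP-D3(BJ)/def2-SVP in the gas phase wherever nothing else is named, with each barrier counted from the reactant at its lowest located minimum. Across the pair, from the fluoro member to the 4-nitrophenyl member the barrier in electronic energy above the reactant at its lowest located minimum at ωB97M-V/def2-TZVP//B3LYP-D3(BJ)/def2-SVP in the gas phase goes down by 2.0 kcal/mol, from 29.6 kcal/mol to 27.6 kcal/mol.

On to the saddle points. Bond orders are Wiberg bond orders in the IAO basis and charges are IAO charges, at B3LYP-D3(BJ)/def2-SVP. The bond to ask about is the one that breaks. How long is O5-C2 at each transition state? O5-C2 at the transition state of the 4-nitrophenyl member, 2.10 Å, is longer than that bond at the transition state of the fluoro member, 2.06 Å. Where does each saddle point stand on the path? The transition state of the fluoro member is central, and the transition state of the 4-nitrophenyl member is late.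

Then I look at the two ends of the breaking bond, one atom at a time. I take the oxygen, O5. The charge on O5 at the transition state of the fluoro member, -0.45 e, and that at the transition state of the 4-nitrophenyl member, -0.44 e, are about the same. I take the carbon with the two methyl groups, C2. The charge on C2 at the transition state of the fluoro member, 0.23 e, is more negative than that at the transition state of the 4-nitrophenyl member, 0.28 e.

Now the end of the step. Where does each member land? The reaction energy in electronic energy between the separate, relaxed molecules of the two sides at ωB97M-V/def2-TZVP//B3LYP-D3(BJ)/def2-SVP in the gas phase for the 4-nitrophenyl member, -15.5 kcal/mol, is higher than that for the fluoro member, -27.4 kcal/mol.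

I look once more at the barriers. The barrier in electronic energy above the reactant at its lowest located minimum at B3LYP-D3(BJ)/def2-SVP in the gas phase for the 4-nitrophenyl member, 23.6 kcal/mol, is lower than that for the fluoro member, 25.7 kcal/mol.

One question is left. Does the charge on C2 at the transition state go with the barrier in this pair?

In this pair the lower barrier in electronic energy above the reactant at its lowest located minimum at ωB97M-V/def2-TZVP//B3LYP-D3(BJ)/def2-SVP in the gas phase goes with the more positive charge on C2 at the transition state.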